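Take the drawing first: `CC(=O)[C:8]1=[C:9](C)[CH2:1][S@@:3](=O)[O:4][CH2:6]1>>CC(=O)[C:8]([C:9](C)=[CH2:1])=[CH2:6].O=[S:3]=[O:4]`. What sits on the reacting atoms? You can read it straight off the left-hand side. C8 carries the acetyl group and C9 carries a methyl group, and these two ring carbons share the double bond. C1 is a methylene that links C9 to S3, and C6 is a methylene that links C8 to O4. S3 also bears an oxygen outside the ring.

Which bonds have to go? C1-S3 and C6-O4 break, so the six-membered ring opens and two fragments leave. C1-C9 rises to a double bond, C8-C6 rises to a double bond, and C9-C8 drops to a single bond. O4-S3 rises to a double bond in the departing molecule.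

The step drawn here, read from left to right, is a retro-hetero-Diels-Alder loss of sulfur dioxide from a sultine to a diene.

What barrier would you expect from the structures alone? The forecaster judged the C1-S3 bond weak and long and the C6-O4 bond polarized. It reasoned that this ring should fall apart more easily than one that must lose two carbon-sulfur bonds. The forecaster thought the acetyl group and the methyl group should each lower the barrier somewhat.

And the energy balance? The forecaster reasoned that new carbon-carbon pi bonds and a stronger sulfur-oxygen bond would replace the bonds lost. It concluded that the step should cost some energy overall and that the conjugated diene would keep that cost small.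

Turn now to the calculation, where the level is ωB97M-V/def2-TZVP//B3LYP-D3(BJ)/def2-SVP in the gas phase, the energies are given in electronic energy and a barrier is counted from the reactant at its lowest located minimum, unless something else is named. The path computed for this step runs through the exo saddle point, though the endo one is lower in energy. How high is the climb? The calculation gives a 24.0 kcal/mol barrier at ωB97M-V/def2-TZVP//B3LYP-D3(BJ)/def2-SVP in the gas phase, in electronic energy, above the reactant at its lowest located minimum. The blind forecast of 27.0 kcal/mol for the barrier in electronic energy above the reactant at its lowest located minimum at ωB97M-V/def2-TZVP//B3LYP-D3(BJ)/def2-SVP in the gas phase proved 3.0 kcal/mol too high.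

Now hold the geometries and swap the level: what do you get? With the saddle point and the minima on both sides kept as optimised at B3LYP-D3(BJ)/def2-SVP, the barrier in electronic energy above the reactant at its lowest located minimum in the gas phase comes to 19.3 kcal/mol at B3LYP-D3(BJ)/def2-SVP, 26.7 kcal/mol at M06-2X/6-311+G(d,p), 28.0 kcal/mol at ωB97X-D/def2-SVP, 23.4 kcal/mol at ωB97X-D/def2-TZVP and 24.0 kcal/mol at ωB97M-V/def2-TZVP. Set each of these against the geometry's own level. To begin, from B3LYP-D3(BJ)/def2-SVP to M06-2X/6-311+G(d,p)//B3LYP-D3(BJ)/def2-SVP the barrier, counted from the reactant at its lowest located minimum, rises by 7.4 kcal/mol; both barriers are in electronic energy in the gas phase. Next, from B3LYP-D3(BJ)/def2-SVP to ωB97X-D/def2-SVP//B3LYP-D3(BJ)/def2-SVP the barrier, counted from the reactant at its lowest located minimum, rises by 8.7 kcal/mol; both barriers are in electronic energy in the gas phase. Finally, from B3LYP-D3(BJ)/def2-SVP to ωB97X-D/def2-TZVP//B3LYP-D3(BJ)/def2-SVP the barrier, counted from the reactant at its lowest located minimum, rises by 4.1 kcal/mol; both barriers are in electronic energy in the gas phase.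

Where does the step lead? The path ends with a 3.5 kcal/mol reaction energy at ωB97M-V/def2-TZVP//B3LYP-D3(BJ)/def2-SVP in the gas phase, in electronic energy, between the minima at the two ends of the path. Beside it stands a 6.6 kcal/mol reaction energy at B3LYP-D3(BJ)/def2-SVP in the gas phase, in electronic energy, between the minima at the two ends of the path. Then comes a 9.6 kcal/mol reaction energy at ωB97M-V/def2-TZVP//B3LYP-D3(BJ)/def2-SVP in the gas phase, in electronic energy, between the separate, relaxed molecules of the two sides. The blind forecast of 6.0 kcal/mol for the reaction energy in electronic energy between the separate, relaxed molecules of the two sides at ωB97M-V/def2-TZVP//B3LYP-D3(BJ)/def2-SVP in the gas phase proved 3.6 kcal/mol too low.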